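The ring of atoms in which the bonds change runs, at the saddle point of `CO[C:1]([CH:6]=[CH2:9])=[CH2:8].COC(=O)[C:3]#[C:4]C>>COC(=O)[C:3]1=[C:4](C)[CH2:9][CH:6]=[C:1](OC)[CH2:8]1`, through C1, C6, C9, C4, C3 and C8, a ring of six atoms. The drawing gives the diene a methoxy group on C1 and two methylene ends, C8 and C9, and it gives the alkyne the ester group on C3 and a methyl group on C4. Two bonds form, C9-C4 and C8-C3, so each methylene end of the diene joins one alkyne carbon. C6-C1 rises to a double bond. C9-C6 drops to a single bond, and C1-C8 drops to a single bond. C4-C3 is drawn as a triple bond on the left and as a double bond on the right. The structures of the saddle point and of the minima on both sides were optimised at B3LYP-D3(BJ)/def2-SVP in the gas phase. The step drawn here, read from left to right, is a Diels-Alder reaction with an alkyne as the dienophile. Turning an acyl group about its bond to the alkyne carbon can give more than one saddle point, and only one of them is given here, so its barrier is not shown to be the lowest; in a check of twelve reactions of ester and ketone alkynes (b3lyp-d3bj with def2-svp, three starts each, one group turned) two or three were found, the next about as high as the lowest on ten.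

A barrier quoted for this step is always a barrier at some level. How high is it at each level available for this saddle point, and how far does each single-point level stand from the level of the geometry? What do the same levels give for the energy of the whole step? Unless the sentence names something else, read every energy as electronic energy at B3LYP-D3(BJ)/def2-SVP in the gas phase and every barrier as measured from the separated molecules.

Starting from the level of the geometry, the calculation gives the step a barrier of 16.9 kcal/mol at B3LYP-D3(BJ)/def2-SVP in the gas phase, in electronic energy, above the separated molecules. The other two levels enter as single points on those structures. With the first of them, the computed step has a barrier of 22.0 kcal/mol at M06-2X/6-311+G(d,p)//B3LYP-D3(BJ)/def2-SVP in the gas phase, in electronic energy, above the separated molecules. The second single point yields a barrier of 23.4 kcal/mol at ωB97M-V/def2-TZVP//B3LYP-D3(BJ)/def2-SVP in the gas phase, in electronic energy, above the separated molecules.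

Now the two ends of the step, with the separated diene and alkyne on one side and the ring product on the other. For these, the optimised minima yield a reaction energy of -67.4 kcal/mol at B3LYP-D3(BJ)/def2-SVP in the gas phase, in electronic energy, between the separate, relaxed molecules of the two sides. The first single point on those minima gives a reaction energy of -64.1 kcal/mol at M06-2X/6-311+G(d,p)//B3LYP-D3(BJ)/def2-SVP in the gas phase, in electronic energy, between the separate, relaxed molecules of the two sides. The second comes out with a reaction energy of -65.1 kcal/mol at ωB97M-V/def2-TZVP//B3LYP-D3(BJ)/def2-SVP in the gas phase, in electronic energy, between the separate, relaxed molecules of the two sides.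

How far does each single-point barrier stand from the barrier at the level of the geometry? Set against B3LYP-D3(BJ)/def2-SVP, M06-2X/6-311+G(d,p)//B3LYP-D3(BJ)/def2-SVP raises the barrier, counted from the separated molecules, by 5.1 kcal/mol; both barriers are in electronic energy in the gas phase. Taking the levels in the same order, set against B3LYP-D3(BJ)/def2-SVP, ωB97M-V/def2-TZVP//B3LYP-D3(BJ)/def2-SVP raises the barrier, counted from the separated molecules, by 6.5 kcal/mol; both barriers are in electronic energy in the gas phase.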